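In `COC[C@:9]1(C)[CH2:7][C:8](=O)[O:3]1`, C9 carries a methyl group and a methoxymethyl group, C7 is a methylene carbon, and C8 is a carbonyl carbon. The molecule holds a four-membered ring. Going round it, one meets C9, C7, C8 and O3, and O3 closes back onto C9.

What has to change for this ring to end up as `COC[C:9](C)=[O:3]` and `[CH2:7]=[C:8]=O`? Reading the two sides against each other settles that. C7-C9 breaks, and O3-C8 breaks. C7-C8 rises to a double bond. C9-O3 rises to a double bond. The methyl and methoxymethyl groups stay on C9, which becomes the carbonyl carbon of the ketone, while C8 keeps its own oxygen and C7 becomes a methylene end.

How high is the saddle point of this step, and what energy separates the two sides? The saddle point and the minima on both sides were optimised at B3LYP-D3(BJ)/def2-SVP, in the gas phase. What follows is electronic energy at B3LYP-D3(BJ)/def2-SVP in the gas phase wherever nothing else is named, with each barrier counted from the reactant at its lowest located minimum. For the climb to the saddle point, the calculation gives a 52.9 kcal/mol barrier in electronic energy above the reactant at its lowest located minimum at B3LYP-D3(BJ)/def2-SVP in the gas phase. The step as a whole carries a reaction energy of 30.5 kcal/mol in electronic energy between the separate, relaxed molecules of the two sides at B3LYP-D3(BJ)/def2-SVP in the gas phase.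

What becomes of these two numbers when the structures are kept and only the basis set is exchanged? A single point on those geometries yields a 52.8 kcal/mol barrier in electronic energy above the reactant at its lowest located minimum at B3LYP-D3(BJ)/6-31G(d)//B3LYP-D3(BJ)/def2-SVP in the gas phase. For the two sides, the same single points yield a reaction energy of 31.9 kcal/mol in electronic energy between the separate, relaxed molecules of the two sides at B3LYP-D3(BJ)/6-31G(d)//B3LYP-D3(BJ)/def2-SVP in the gas phase. Going from B3LYP-D3(BJ)/def2-SVP to B3LYP-D3(BJ)/6-31G(d)//B3LYP-D3(BJ)/def2-SVP, in electronic energy in the gas phase, moves the barrier, counted from the reactant at its lowest located minimum, by 0.1 kcal/mol, which counts as about the same.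

And with a further basis set on the same structures? The climb now comes out as a 49.7 kcal/mol barrier in electronic energy above the reactant at its lowest located minimum at B3LYP-D3(BJ)/def2-TZVP//B3LYP-D3(BJ)/def2-SVP in the gas phase. The whole step comes out as a reaction energy of 23.5 kcal/mol in electronic energy between the separate, relaxed molecules of the two sides at B3LYP-D3(BJ)/def2-TZVP//B3LYP-D3(BJ)/def2-SVP in the gas phase. Going from B3LYP-D3(BJ)/def2-SVP to B3LYP-D3(BJ)/def2-TZVP//B3LYP-D3(BJ)/def2-SVP, in electronic energy in the gas phase, lowers the barrier, counted from the reactant at its lowest located minimum, by 3.1 kcal/mol.

One question remains open: what do these structures give when the basis set of the optimisation is kept and another functional takes over? The climb to the saddle point is then a 60.9 kcal/mol barrier in electronic energy above the reactant at its lowest located minimum at ωB97X-D/def2-SVP//B3LYP-D3(BJ)/def2-SVP in the gas phase. For the two sides, the calculation has a reaction energy of 35.5 kcal/mol in electronic energy between the separate, relaxed molecules of the two sides at ωB97X-D/def2-SVP//B3LYP-D3(BJ)/def2-SVP in the gas phase. Going from B3LYP-D3(BJ)/def2-SVP to ωB97X-D/def2-SVP//B3LYP-D3(BJ)/def2-SVP, in electronic energy in the gas phase, raises the barrier, counted from the reactant at its lowest located minimum, by 8.0 kcal/mol. Outside that comparison, ωB97M-V/def2-TZVP, which benchmarks usually find more accurate, gives this step a barrier of 56.8 kcal/mol and a reaction energy of +30.1 kcal/mol on the same geometries.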